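In `[CH2:2]=[N+:7]=[N-:9].CCN(C)[C:3]#[N:5]>>CCN(C)[C:3]1=[N:5][N:9]=[N:7][CH2:2]1` two new bonds have to be made, C2-C3 and N9-N5, and no bond has to be broken outright. As drawn, from left to right, this step is a 1,3-dipolar cycloaddition of a diazo compound to a nitrile. The left partner is diazomethane, `[CH2:2]=[N+:7]=[N-:9]`, a chain of three atoms. C2 is a methylene end with two hydrogens, and a double bond joins it to N7. N7 carries a formal plus charge and is joined by a second double bond to N9, the other end of the chain. N9 carries a formal minus charge and has no further substituent. The other partner, `CCN(C)[C:3]#[N:5]`, has a cyano group, with C3 triple-bonded to N5. N5 is the end of that group and carries nothing else. C3 stands on an amine nitrogen that has no part in the bond changes, and that nitrogen also carries an ethyl group and a methyl group. The carbon end of the diazo chain pairs with the cyano carbon, and the nitrogen end of the chain pairs with the cyano nitrogen. C2-N7 drops to a single bond, and C3-N5 drops to a double bond. N7 and N9 are drawn with a double bond on each side of the arrow. The product, `CCN(C)[C:3]1=[N:5][N:9]=[N:7][CH2:2]1`, has a new ring of five atoms with three nitrogens in a row, and it carries no formal charges. C2 is now a ring methylene between C3 and N7, and C3 bears the amine nitrogen and a double bond to N5. Counted from the separated molecules: electronic energies, gas phase, geometries from B3LYP-D3(BJ)/def2-SVP throughout. This step's barrier reads 23.5 kcal/mol at B3LYP/def2-SVP and 18.1 kcal/mol at B3LYP-D3(BJ)/def2-SVP, a move by -5.4 kcal/mol. The 44 steps of its class computed alike show -6.6 kcal/mol in the median for that change, eight of ten between -8.7 kcal/mol and -5.2 kcal/mol: this step lies inside that span. Add the class's median to a barrier at B3LYP/def2-SVP: in eight of ten or more of these steps the sum lay within 2.1 kcal/mol of the barrier at B3LYP-D3(BJ)/def2-SVP; on a next step of the class allow for as much. For this step the sum is 16.9 kcal/mol and the barrier at B3LYP-D3(BJ)/def2-SVP 18.1 kcal/mol: 1.2 kcal/mol apart, within the allowance; without the median added the miss is 5.4 kcal/mol; this step is itself among the 44 steps counted.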